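`CC1(C)N(C(=O)C2CCN(CC2)C)C[c:3]2c1[nH]n[c:2]2[NH:5][C:9]([c:6]1[cH:8]cc[o:1]1)=[O:4]`

The part that moves is the C9-N5 bond, the link between the carbonyl carbon C9 and the amide nitrogen N5 in `CC1(C)N(C(=O)C2CCN(CC2)C)C[c:3]2c1[nH]n[c:2]2[NH:5][C:9]([c:6]1[cH:8]cc[o:1]1)=[O:4]`. The step is a turn around the carbon-nitrogen bond of an N-aryl amide. C9 carries oxygen O4 and furan carbon C6, whose ring holds O1 as its oxygen and C8 as a ring carbon, while N5 carries H5 and pyrazole carbon C2. The pyrazole is fused through C3 and its neighbouring carbon to a saturated ring holding a carbon with a pair of methyl groups and a nitrogen acylated by a methylpiperidine carbonyl group; the reading here follows only the atoms around the axis. The source of both geometries and energies is a neural network potential, OrbMol v2.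

The forecaster, which had seen the kind of step, the drawing and a short note on the start, and no number, took the start for the extended amide, with C2 on the side of O4 and H5 opposite, where H5 could make a weak contact with furan oxygen O1 and the rings stayed far apart. It judged the folded end, with H5 beside O4 and the pyrazole pressed against the furan, to have lost that contact and gained crowding between the rings, though it thought that partial stacking, twisting or a turn of the furan would recover some of the cost. It traced the barrier to breaking the overlap of the nitrogen lone pair with the carbonyl, and it placed that barrier lower than in a simple alkyl amide, as the electron-rich heteroaryl ring already shared the pair and could take up still more of it at the saddle point. It also held that the furan, by donating into the carbonyl, weakened the double-bond character of C9-N5, while the H5 contact steadied the start and pulled the other way. At the transition state it pictured the axis losing its partial double bond and stretching almost to a single bond between a trigonal carbon and a slightly pyramidal nitrogen.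

The calculation follows the same atoms from the start through the saddle point to the end, and the verdicts on the forecast come with each result in turn. The side of O4 is held by C2 at the outset and by H5 at the finish. Numbers mean gas-phase electronic energy, counted from the first minimum. The computation gives a barrier of 18.9 kcal/mol. The path was followed from a single starting conformer. For the barrier the forecast was 16.0 kcal/mol, 2.9 kcal/mol too low. The step ends 5.5 kcal/mol above its start, leaving a return barrier of 13.4 kcal/mol. On the end minus the start the forecaster gave 4.5 kcal/mol, which is 1.0 kcal/mol too low.

How far does the axis itself stretch on the way up? C9-N5 is 1.36 Å at the outset, 1.44 Å at the top and 1.37 Å at the finish. For the axis at the transition state the guess was 1.43 Å, 0.01 Å too short. C9-C6 moves from 1.48 Å through 1.46 Å at the top to 1.48 Å. The torsions about the axis trace the turn itself. The torsion O4-C9-N5-H5 reads 67° at the top, against about 180° at the outset and about 10° at the finish, and the torsion O4-C9-N5-C2 goes from about 0° through -60° at the top to about -160°. At the top both groups on N5 lean toward O4, one on each face of the carbonyl plane. What does N5 do at that moment? The angle sum at N5 reads about 335° at the top, against 360° at the outset and 359° at the finish. Where does H5 stand relative to furan oxygen O1 along the way? The contact H5···O1 reads 3.4 Å at the top, against 2.3 Å at the outset and 3.8 Å at the finish. OrbMol v2 was trained to match ωB97M-V with def2-TZVPD. The rings on either side of the amide take part as well. A turn about C2-N5 comes with the motion. The tilt about C2-N5, counted from flat, goes from about 0° at the outset to about 40° at the top and to about 25° at the finish. At the top the tilt about C9-C6, counted from flat, comes to about 0°; it is about 0° at the outset and about 25° at the finish. Just one of the two paths over the top was followed.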